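`[CH2:5]=[N+:1]=[N-:6].c1coc([C:8]#[CH:9])n1>>c1coc([C:8]2=[CH:9][CH2:5][N:1]=[N:6]2)n1`

`[CH2:5]=[N+:1]=[N-:6].FC(F)[C:8]#[CH:9]>>FC(F)[C:8]1=[CH:9][CH2:5][N:1]=[N:6]1`

One class holds both reactions shown: taken from left to right as drawn, either one is a 1,3-dipolar cycloaddition of a diazo compound to an alkyne.

One group is all that changes from one drawing to the other: the oxazol-2-yl member has an oxazol-2-yl ring where the difluoromethyl member has a difluoromethyl group. On the left-hand side of each reaction stand two separate molecules: diazomethane, with its carbon C5 bonded to N1 and N1 bonded to the end nitrogen N6, and a terminal alkyne, whose triple bond joins C8 to C9, with a hydrogen on C9. On the right-hand side of each stands one molecule, a five-membered ring of C8, C9, C5, N1 and N6. The right-hand side has two bonds that the left-hand side has not: C5-C9 forms, and N6-C8 forms. No bond is lost between any pair of atoms. C5-N1 drops to a single bond, and C9-C8, a triple bond on the left, is a double bond on the right. The formal charges on N1 and N6 are gone. The changed group stands directly on C8, an atom whose bonds change: on the left on an alkyne carbon, on the right on the ring carbon bonded to N6 and C9.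

Right-hand side less left-hand side, taken between the separate, relaxed molecules of the two sides: that is either member's reaction energy; a difference of 1.0 kcal/mol or less is too close to call; above that, the lower reaction energy is the more negative or less positive one; what is compared throughout is the electronic reaction energy in the gas phase; the structures of reactants and products were optimised once, at B3LYP-D3(BJ)/def2-SVP, and both levels use them.

At B3LYP-D3(BJ)/def2-SVP, -57.3 kcal/mol is computed as the reaction energy of the oxazol-2-yl member, -58.6 kcal/mol as that of the difluoromethyl member: a difference of 1.3 kcal/mol, and the difluoromethyl member lies lower.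

The oxazol-2-yl member's reaction energy at B3LYP-D3(BJ)/def2-TZVP amounts to -52.6 kcal/mol, the difluoromethyl member's to -53.6 kcal/mol; neither is named as the lower, since 1.0 kcal/mol is too close to call.

Subtracting the oxazol-2-yl member's reaction energy from the difluoromethyl member's gives the energy of a formal exchange: the difluoromethyl member's reaction forwards, the oxazol-2-yl member's backwards.

From B3LYP-D3(BJ)/def2-SVP to B3LYP-D3(BJ)/def2-TZVP, +4.7 kcal/mol is the shift of the oxazol-2-yl member's reaction energy and +5.0 kcal/mol that of the difluoromethyl member's; with its sign, the difference is -1.3 kcal/mol before and -1.0 kcal/mol after the change, 0.3 kcal/mol apart.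

In this class, where 329 pairs of 315 reactions are counted, a pair's difference changes by a median of 0.6 kcal/mol, against 5.2 kcal/mol for a reaction energy alone, both as sizes; in eight pairs out of ten the change is 1.2 kcal/mol or less; 261 pairs can be ranked at B3LYP-D3(BJ)/def2-SVP, and at B3LYP-D3(BJ)/def2-TZVP the ranking is unchanged in 228, reversed in 3 and lost, as too close, in 30; this pair is part of that count.

On a further pair from this class, take the difference as it stands at B3LYP-D3(BJ)/def2-SVP and use that value at B3LYP-D3(BJ)/def2-TZVP: eight pairs out of ten stay within 1.2 kcal/mol; of the 261 ranked pairs the ranking survives in 228; single reaction energies are shifted at least twice as much, 5.2 kcal/mol against 0.6 kcal/mol in the median; the counts compare one setting with the other and give no verdict on either level.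

In this pair the difference changes by 0.3 kcal/mol, within the rule's 1.2 kcal/mol; at B3LYP-D3(BJ)/def2-SVP the lower reaction energy belongs to the difluoromethyl member; at B3LYP-D3(BJ)/def2-TZVP the call is too close.

How often such an estimate holds was counted on some computed cases of the class; for further cases it may hold less often.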